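`CCC[C:2]1=[C:5](C)[CH2:9][C:1](=[O:3])[CH2:7]1`

Let us start with the ring, before anything moves. It has five atoms: C1, C7, C2, C5 and C9. C1 carries the carbonyl oxygen O3 and stands between two methylene groups, C7 and C9. On the far side of the ring, C2 and C5 share the double bond. C2 bears a propyl chain and C5 bears a methyl group, and each of these two alkene carbons is joined to one of the methylene groups.

Written out, the step is `CCC[C:2]1=[C:5](C)[CH2:9][C:1](=[O:3])[CH2:7]1>>CCC[C:2]([C:5](C)=[CH2:9])=[CH2:7].[C-:1]#[O+:3]`.

The step drawn here, read from left to right, is a cheletropic loss of carbon monoxide from a cyclic ketone to a diene.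

Now we read the two sides against each other. C9-C1 and C7-C1 break. C9-C5 rises to a double bond, and C2-C7 rises to a double bond. C5-C2 drops to a single bond. C1-O3 rises to a triple bond, and C1 and O3 leave as carbon monoxide. The ring's two methylene groups become the two methylene ends of the diene `[CH2:9]=[C:5](C)[C:2](=[CH2:7])CCC`, which keeps the propyl chain on C2 and the methyl group on C5.

The calculation optimises the saddle point and the minima on both sides at B3LYP-D3(BJ)/def2-SVP. Every other level here is a single point on those structures. That leaves three questions for the board. How high is the saddle point at each level? What energy separates the two sides at each level? By how much does each barrier differ from the one at the level of the geometry?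

One convention for everything that comes next: energies are given in electronic energy at B3LYP-D3(BJ)/def2-SVP in the gas phase, unless something else is named, and a barrier is counted from the reactant at its lowest located minimum.

The climb from the ketone to the saddle point comes to a 56.7 kcal/mol barrier in electronic energy above the reactant at its lowest located minimum at B3LYP-D3(BJ)/def2-SVP in the gas phase. Now we go down the column one entry at a time. We begin with a 56.1 kcal/mol barrier in electronic energy above the reactant at its lowest located minimum at B3LYP/6-31G(d)//B3LYP-D3(BJ)/def2-SVP in the gas phase. Next on the board we write a 54.8 kcal/mol barrier in electronic energy above the reactant at its lowest located minimum at B3LYP-D3(BJ)/6-31G(d)//B3LYP-D3(BJ)/def2-SVP in the gas phase. The third entry is a 64.1 kcal/mol barrier in electronic energy above the reactant at its lowest located minimum at PBE0-D3(BJ)/def2-SVP//B3LYP-D3(BJ)/def2-SVP in the gas phase. Our final entry in this column is a 61.7 kcal/mol barrier in electronic energy above the reactant at its lowest located minimum at ωB97X-D/6-311+G(d,p)//B3LYP-D3(BJ)/def2-SVP in the gas phase.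

Now the other end of the path, with the diene and carbon monoxide as separate molecules. We start this column with a reaction energy of 32.4 kcal/mol in electronic energy between the separate, relaxed molecules of the two sides at B3LYP-D3(BJ)/def2-SVP in the gas phase. Then come a reaction energy of 29.1 kcal/mol in electronic energy between the separate, relaxed molecules of the two sides at B3LYP/6-31G(d)//B3LYP-D3(BJ)/def2-SVP in the gas phase and a reaction energy of 32.0 kcal/mol in electronic energy between the separate, relaxed molecules of the two sides at B3LYP-D3(BJ)/6-31G(d)//B3LYP-D3(BJ)/def2-SVP in the gas phase. The two remaining entries are a reaction energy of 43.2 kcal/mol in electronic energy between the separate, relaxed molecules of the two sides at PBE0-D3(BJ)/def2-SVP//B3LYP-D3(BJ)/def2-SVP in the gas phase and a reaction energy of 31.6 kcal/mol in electronic energy between the separate, relaxed molecules of the two sides at ωB97X-D/6-311+G(d,p)//B3LYP-D3(BJ)/def2-SVP in the gas phase.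

That leaves the shifts of the barrier, and we take them in the same sequence as before.

To begin, going from B3LYP-D3(BJ)/def2-SVP to B3LYP/6-31G(d)//B3LYP-D3(BJ)/def2-SVP, in electronic energy in the gas phase, moves the barrier, counted from the reactant at its lowest located minimum, by 0.6 kcal/mol, which counts as about the same. Next, going from B3LYP-D3(BJ)/def2-SVP to B3LYP-D3(BJ)/6-31G(d)//B3LYP-D3(BJ)/def2-SVP, in electronic energy in the gas phase, lowers the barrier, counted from the reactant at its lowest located minimum, by 1.9 kcal/mol. Moving along the board, going from B3LYP-D3(BJ)/def2-SVP to PBE0-D3(BJ)/def2-SVP//B3LYP-D3(BJ)/def2-SVP, in electronic energy in the gas phase, raises the barrier, counted from the reactant at its lowest located minimum, by 7.4 kcal/mol. And for the final pair, going from B3LYP-D3(BJ)/def2-SVP to ωB97X-D/6-311+G(d,p)//B3LYP-D3(BJ)/def2-SVP, in electronic energy in the gas phase, raises the barrier, counted from the reactant at its lowest located minimum, by 5.0 kcal/mol. Outside that comparison, ωB97M-V/def2-TZVP, which benchmarks usually find more accurate, gives this step a barrier of 58.8 kcal/mol and a reaction energy of +27.0 kcal/mol on the same geometries.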